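The forecaster saw the structures, the bonds that change, the level and the medium. It saw no number from the calculation. So I start where it started, with the drawing: `CC(C)C/[CH:7]=[CH:1]/[CH2:8][B:3](Cl)Cl>>CC(C)C[C@H:7]([CH:1]=[CH2:8])[B:3](Cl)Cl`.

As drawn, from left to right, this step is a 1,3-borotropic shift of an allylboron compound.

I read the left side. B3 carries two chlorines and sits on C8, a methylene end. C8 is joined to C1. C1 is double-bonded to C7, and C7 carries the isobutyl group. I read the right side. B3 now sits on C7, which holds the isobutyl group and C1. C1 is double-bonded to C8, now a terminal methylene. So B3-C7 forms and B3-C8 breaks. C8-C1 rises to a double bond. C1-C7 drops to a single bond. Boron has moved from a primary carbon to a secondary one, and both chlorines stay on it.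

What could be said from the drawing alone? The forecaster reasoned that the vacant p orbital on boron would overlap with the alkene. It pictured B3, C8, C1 and C7 in one cyclic arrangement at the saddle point. The forecaster thought the two chlorines would pull in opposite directions. Their withdrawal should sharpen the acidity of boron, and their lone pairs should damp it. The forecaster concluded that the migration should need only a partial loosening of one carbon-boron bond while the new one would form. The forecaster judged that this balance would fix the barrier. The forecaster argued that the cyclic geometry would enforce near-equal partial bonds, so the transition state should be central. It expected B3-C7 to be a little longer than B3-C8 because of the branching at C7. Both partial bonds should be stretched beyond a normal carbon-boron single bond.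

Now the calculation. I take the energy first, and I fix its terms. Unless something else is named, an energy here is an enthalpy at ωB97M-V/def2-TZVP on geometries from B3LYP-D3(BJ)/def2-SVP in the gas phase and a barrier is counted from the minimum at the reactant end of the path.

How high is the climb? One set of structures, the saddle point and the minima on both sides as optimised at B3LYP-D3(BJ)/def2-SVP, gives a barrier in enthalpy above the minimum at the reactant end of the path in the gas phase of 23.3 kcal/mol at B3LYP-D3(BJ)/def2-SVP, 18.8 kcal/mol at M06-2X/def2-TZVP, 21.2 kcal/mol at ωB97X-D/6-311+G(d,p), 20.2 kcal/mol at ωB97X-D/def2-SVP and 20.2 kcal/mol at ωB97M-V/def2-TZVP. The blind forecast of 18.0 kcal/mol for the barrier in enthalpy above the minimum at the reactant end of the path at ωB97M-V/def2-TZVP//B3LYP-D3(BJ)/def2-SVP in the gas phase turned out 2.2 kcal/mol too low.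

I look at the far end of the path. The two minima are separated by a reaction energy of 4.0 kcal/mol in enthalpy between the minima at the two ends of the path at ωB97M-V/def2-TZVP//B3LYP-D3(BJ)/def2-SVP in the gas phase.

I go back to the climb once more. Going from the gas phase to the SMD (solvation model based on density) continuum model of toluene at B3LYP-D3(BJ)/def2-SVP, in electronic energy, lowers the barrier, counted from the reactant at its lowest located minimum, by 1.2 kcal/mol. Going from the gas phase to the SMD (solvation model based on density) continuum model of acetonitrile at B3LYP-D3(BJ)/def2-SVP, in electronic energy, lowers the barrier, counted from the reactant at its lowest located minimum, by 2.8 kcal/mol.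

Now the geometry. I take the bond that breaks. The path opens with B3-C8 measuring 1.57 Å at the reactant end of the path. I move on and find B3-C8 measuring 1.85 Å at the transition state. The forecast of 2.15 Å for B3-C8 turned out 0.30 Å too long.

The bond that forms comes next. The optimised saddle structure has B3-C7 measuring 1.75 Å, and the forecast of 2.22 Å for B3-C7 turned out 0.47 Å too long. The path closes with B3-C7 measuring 1.57 Å at the product end of the path. I set the two partial bonds side by side. B3-C7 at the transition state, 1.75 Å, is shorter than B3-C8, 1.85 Å. The forecaster's guess that B3-C7 would be the longer of the two did not hold.

What about the charges? Charges are IAO charges and bond orders are Wiberg bond orders in the IAO basis, at B3LYP-D3(BJ)/def2-SVP. On B3 I read a charge of 0.20 e on B3 at the reactant end of the path, next to a charge of 0.14 e on B3 at the transition state. On C8 I read a charge of -0.40 e on C8 at the reactant end of the path, next to a charge of -0.31 e on C8 at the transition state. On C7 I read a charge of -0.13 e on C7 at the reactant end of the path, next to a charge of -0.18 e on C7 at the transition state.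

How far has each bond come? The two bonds to boron show a B3-C7 bond order of 0.64 and a B3-C8 bond order of 0.56. The two bonds of the allyl unit show a C8-C1 bond order of 1.32 and a C1-C7 bond order of 1.21. B3-C7 has made 66% of its change in bond order. B3-C8 has made 45% of its change in bond order. At the transition state, B3-C7 is further along than B3-C8. Along the path the bonds change in one stage. On average the two forming and breaking bonds stand at 55% of their change in bond order at the transition state, and the blind forecast that the transition state would be central holds: this is a central transition state.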